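In `C[C:8]#[C:4]C.Clc1cccc([S:3][OH:6])c1>>C/[CH:8]=[C:4](\C)[S@@:3](c1cccc(Cl)c1)=[O:6]` two bonds have to be made and one broken: C8-H6 forms, C4-S3 forms, and O6-H6 breaks. The step drawn here, read from left to right, is a syn addition of a sulfenic acid to an alkyne over five centres, giving the vinyl sulfoxide.

What exactly do the structures say? The sulfenic acid `[OH:6][S:3]c1cccc(Cl)c1` carries H6 on O6 and O6 on S3, and S3 stands on a benzene ring that bears a chlorine. The alkyne `C[C:8]#[C:4]C` has one methyl group on C8 and one on C4. In the product `C/[CH:8]=[C:4](\C)[S@:3](=[O:6])c1cccc(Cl)c1`, the former H6 stands on C8 and S3 on C4, and O6 is drawn with a double bond to S3. C8-C4 is drawn triple on the left and double on the right. The five centres are C8, C4, S3, O6 and H6.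

A sceptic needs three things here. How high is the barrier? What is the energy of the product side? And what does each figure read when the level is changed?

The level is B3LYP-D3(BJ)/def2-SVP in the gas phase, the energies are given in electronic energy and a barrier is counted from the separated molecules, unless something else is named. The saddle point and the minima on both sides were optimised at B3LYP-D3(BJ)/def2-SVP, and each other level here is a single point on those geometries.

How high, then? The step has to pass a barrier that comes to 10.0 kcal/mol above the separated molecules, in electronic energy at B3LYP-D3(BJ)/def2-SVP in the gas phase. And the product side? The calculation arrives at a reaction energy that comes to -21.7 kcal/mol between the separate, relaxed molecules of the two sides, in electronic energy at B3LYP-D3(BJ)/def2-SVP in the gas phase.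

What does the step look like once the dispersion term is taken off? It now faces a barrier that comes to 17.7 kcal/mol above the separated molecules, in electronic energy at B3LYP/def2-SVP//B3LYP-D3(BJ)/def2-SVP in the gas phase. For the two sides there is a reaction energy that comes to -13.1 kcal/mol between the separate, relaxed molecules of the two sides, in electronic energy at B3LYP/def2-SVP//B3LYP-D3(BJ)/def2-SVP in the gas phase. At B3LYP-D3(BJ)/def2-SVP, in electronic energy, the D3(BJ) dispersion term lowers the barrier, counted from the separated molecules, by 7.7 kcal/mol.

The next test changes both functional and basis set. What does M06-2X/6-31G(d) make of the saddle point? Here the step meets a barrier that comes to 16.2 kcal/mol above the separated molecules, in electronic energy at M06-2X/6-31G(d)//B3LYP-D3(BJ)/def2-SVP in the gas phase. The two sides come out with a reaction energy that comes to -22.0 kcal/mol between the separate, relaxed molecules of the two sides, in electronic energy at M06-2X/6-31G(d)//B3LYP-D3(BJ)/def2-SVP in the gas phase. Set against B3LYP-D3(BJ)/def2-SVP, M06-2X/6-31G(d)//B3LYP-D3(BJ)/def2-SVP raises the barrier, counted from the separated molecules, by 6.2 kcal/mol; both barriers are in electronic energy in the gas phase.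

A last test remains, with yet another functional and basis set. What of ωB97X-D/6-311+G(d,p)? The step has to pass a barrier that comes to 18.0 kcal/mol above the separated molecules, in electronic energy at ωB97X-D/6-311+G(d,p)//B3LYP-D3(BJ)/def2-SVP in the gas phase. For the two sides the calculation finds a reaction energy that comes to -20.6 kcal/mol between the separate, relaxed molecules of the two sides, in electronic energy at ωB97X-D/6-311+G(d,p)//B3LYP-D3(BJ)/def2-SVP in the gas phase. Set against B3LYP-D3(BJ)/def2-SVP, ωB97X-D/6-311+G(d,p)//B3LYP-D3(BJ)/def2-SVP raises the barrier, counted from the separated molecules, by 8.0 kcal/mol; both barriers are in electronic energy in the gas phase.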